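Notes to self on the blind forecast for this cycloaddition. The forecaster saw only the drawn structures, the list of bonds that change, and the level and medium asked for; it saw no energy, no length and no bond order from the calculation.

What the drawing says: `C=CC[N+:4](=[CH2:8])[O-:5].CC(=O)O[CH:2]=[CH2:6]>>C=CC[N:4]1[CH2:8][C@@H:2](OC(C)=O)[CH2:6][O:5]1`. To fix the names, partner A is `C=CC[N+:4](=[CH2:8])[O-:5]`, which bears N4, O5 and C8, and partner B is `[CH2:6]=[CH:2]OC(C)=O`, which bears C2 and C6. C8-C2 forms and O5-C6 forms, and that closes the ring of the product `C=CC[N:4]1[CH2:8][C@@H:2](OC(C)=O)[CH2:6][O:5]1`. C2 is the carbon that carries the acetoxy group and C6 is the methylene end of the alkene. At the transition state the reacting atoms make a ring of five atoms, in the exo arrangement.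

Now the forecast. The forecaster reasoned that the acetoxy group polarizes the alkene only weakly. It reasoned that the oxygen on C2 pushes electron density toward C6, so that C6 should pair best with the nitrone carbon. Joining C6 to the nitrone oxygen should therefore be an electronic mismatch, and the barrier was expected to lie somewhat above that of a well-matched case. On the geometry, the forecaster thought that weak polarization should keep the two new bonds close to each other in length. It expected the carbon-carbon bond to be the more advanced one, being the stronger bond, and the carbon-oxygen contact should then be the longer of the two. The forecaster argued that both new bonds would still be stretched while the old ones would be only partly weakened, so the saddle point should be central.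

Then the calculation, starting with geometry. The optimised saddle point has a C8-C2 distance of 2.15 Å at the transition state. On this contact, the forecast of 2.18 Å for C8-C2 was 0.03 Å too long, which counts as a hit. The other new contact comes out as an O5-C6 distance of 2.09 Å. The forecast of 2.26 Å for O5-C6 was 0.17 Å too long. The guess that the carbon-oxygen contact would be the longer of the two did not hold. For reference, the finished ring has a C8-C2 distance of 1.55 Å at the product end of the path and an O5-C6 distance of 1.43 Å.

How far along are the bonds? A convention is needed here: the bond orders are of Wiberg's kind, in the IAO basis and the charges are IAO charges, at B3LYP-D3(BJ)/def2-SVP. By that measure C8-C2 stands at 42% of its change in bond order at the transition state, and O5-C6 stands at 39% of its change in bond order. The other three bonds of the forming ring show a C8-N4 bond order of 1.36, a C2-C6 bond order of 1.49 and an N4-O5 bond order of 1.22. Regarding the place of the saddle point, the blind forecast that the transition state would be central holds: the saddle point is central.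

Energies come next, with their convention: barriers are counted from the separated molecules; unless something else is named they are given in electronic energy, in the gas phase, at ωB97M-V/def2-TZVP//B3LYP-D3(BJ)/def2-SVP. Shaping the two molecules costs something: the electronic distortion energy of partner A at B3LYP-D3(BJ)/def2-SVP in the gas phase, 15.4 kcal/mol, is larger than that of partner B, 10.1 kcal/mol. Against that stands an electronic interaction energy of -17.0 kcal/mol between the two distorted partners at the transition state at B3LYP-D3(BJ)/def2-SVP in the gas phase. At the geometry level the result is a barrier of 8.4 kcal/mol in electronic energy above the separated molecules at B3LYP-D3(BJ)/def2-SVP in the gas phase. The overall change is a reaction energy in electronic energy between the separate, relaxed molecules of the two sides at ωB97M-V/def2-TZVP//B3LYP-D3(BJ)/def2-SVP in the gas phase that comes to -36.1 kcal/mol. The number to remember is a barrier of 13.2 kcal/mol in electronic energy above the separated molecules at ωB97M-V/def2-TZVP//B3LYP-D3(BJ)/def2-SVP in the gas phase. For the height of the climb, the blind forecast of 17.0 kcal/mol for the barrier in electronic energy above the separated molecules at ωB97M-V/def2-TZVP//B3LYP-D3(BJ)/def2-SVP in the gas phase was 3.8 kcal/mol too high.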